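`C[SiH:3](C)[C:5](c1ccco1)=[O:4]`

In the reactant, silicon Si3 bears two methyl groups and one hydrogen, carbon C5 bears a furan ring, and oxygen O4 bears no group of its own beyond its double bond to C5. The step as drawn is `C[SiH:3](C)[C:5](c1ccco1)=[O:4]>>C[SiH:3](C)[O:4][C:5]c1ccco1`. As drawn, from left to right, this step is a 1,2-shift of silicon from carbon to oxygen in an acylsilane. Carbonyl carbon C5 has three neighbours in the reactant: Si3, O4 and a carbon of the furan ring. The furan is a five-membered ring of four carbons and one oxygen, and it is attached through the ring carbon next to that ring oxygen. Si3 has four neighbours: two methyl carbons, its hydrogen and C5. The reacting atoms make up a chain of three, with Si3 and O4 both joined to C5 and not to each other. From one side of the drawn equation to the other, the silicon moves along this chain. Si3-O4 forms. Si3-C5 breaks. C5-O4 drops to a single bond. All three reacting atoms change their neighbours: Si3 exchanges C5 for O4, O4 acquires Si3, and C5 loses Si3. The two methyl groups and the hydrogen stay on Si3 on both sides of the equation, and the furan ring stays on C5. The product is a siloxycarbene, an isomer of the reactant. In it C5 has two neighbours, O4 and the furan carbon, and carries no hydrogen. O4 also has two neighbours, Si3 and C5, and now links the silyl group to the carbene centre. Si3 again has four neighbours, with O4 in the place of C5. No atom bears a formal charge on either side of the equation. The furan ring is drawn alike in reactant and product, and none of its bonds is among those that form or break.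

At B3LYP-D3(BJ)/def2-SVP in the gas phase: electronic energies, counted from the minimum at the reactant end of the path; a bond's progress is the share made of its change in Wiberg bond order between the path's two ends. This step's barrier is 34.7 kcal/mol and its reaction energy +27.2 kcal/mol. The saddle point has Si3-O4 at 1.87 Å (bond order 0.40) and Si3-C5 at 2.01 Å (bond order 0.52). The 56 steps of its class, computed alike, have a median of 53% for how far the two forming and breaking bonds have come at the saddle point, and eight of ten lie between 50% and 61%; here it is 48% on the mean: this step lies under the lower end of that span. Of these steps the half with a reaction energy of +31.7 kcal/mol or under has its saddle points at a median of 51%, the other half at 57%: in this class the bonds have come less far at the saddle points of the less uphill steps; this step is of the less uphill half. The 167 classes computed alike, cut in three by their median reaction energies: in the most downhill third (-107.9 kcal/mol to -35.0 kcal/mol) the classes' saddle points lie at a median of 26%, in the middle third at 39%, in the third at the uphill end (-7.8 kcal/mol to +38.4 kcal/mol) at 51%; this step's class, at +31.7 kcal/mol, is of the last third; for related steps textbooks know this direction, the more downhill the earlier the saddle point, as the Hammond postulate. A next step of this step's class has 8 points to allow for around the class's median: eight of ten or more of its steps keep within that; less far the less uphill that next step is.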